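Bonds to make and break in `CC(C)S[C:9]([O:2][CH2:7][CH:1]=[CH2:3])=[S:5]>>CC(C)S[C:9](=[O:2])[S:5][CH2:3][CH:1]=[CH2:7]`: S5-C3 forms between the thione sulfur and the terminal alkene carbon, and O2-C7 breaks between the oxygen and its allylic methylene carbon. The drawing has all of this in one step. The reactant is an allyl xanthate. Its central carbon C9 carries three heteroatoms: S5 as the thione sulfur, O2 as the oxygen holding the allyl chain, and a second sulfur bearing an isopropyl group. The allyl chain runs from C7, a methylene carbon, through C1, which bears one hydrogen, to C3, a terminal methylene end, and only hydrogens sit on these three carbons. S5, C9, O2, C7, C1 and C3 are the reacting atoms, and they make a ring of six atoms at the transition state. C9-O2 rises to a double bond and S5-C9 drops to a single bond: in the product C9 is a carbonyl carbon and S5 holds the allyl chain through C3. C1-C3 drops to a single bond and C7-C1 rises to a double bond, with C7 as the new terminal methylene end.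

For this reaction's class there is a card (a summary in numbers, counted over reactions of one class), made from 33 reactions that we computed ourselves; as drawn, each is a [3,3] rearrangement of an O-allylic thiono compound to the S-allylic thiolo compound, drawn as one step; all of them start from an O-allyl xanthate whose allyl part bears no group; of each the card counts the path that passes through a boat-shaped saddle point. A barrier counts from the minimum at the reactant end of the path; all energies are electronic, at ωB97M-V/def2-TZVP//B3LYP-D3(BJ)/def2-SVP in the gas phase. The card's barriers: median 30.0 kcal/mol; eight in ten from 27.8 kcal/mol to 31.2 kcal/mol. The card checks itself: one member is left out and estimated by the median of the rest, and so each in turn; the mean miss is 1.2 kcal/mol, and for 85% of the members the estimate comes within two kcal/mol. For this reaction the estimate, the median of the other members, is 29.7 kcal/mol. 31.3 kcal/mol is the barrier from this reaction's own calculation. Held against the range that eight in ten of the card's barriers fill, this barrier lies at its upper edge, within 0.1 kcal/mol of that end. The estimate missed by 1.6 kcal/mol, too low; that is larger than the card's mean error of 1.2 kcal/mol. At the saddle point, for S5-C3 eight of ten of the card's reactions have 2.58 Å to 2.69 Å, the card estimates 2.61 Å, and the calculation gives 2.58 Å; for O2-C7 eight of ten of the card's reactions have 1.90 Å to 1.93 Å, the card estimates 1.90 Å, and the calculation gives 1.92 Å.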